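The question: in the step `C[C@@H:2](c1cc(F)cc(F)c1)/[CH:4]=[CH:3]\[CH:5]=[CH2:7]>>C/[C:2](c1cc(F)cc(F)c1)=[CH:4]/[CH:3]=[CH:5]\[CH3:7]`, which bonds change between the named atoms, and what does each reacting atom carry?

C2 of the reactant `[CH2:7]=[CH:5]/[CH:3]=[CH:4]\[C@@H:2](C)c1cc(F)cc(F)c1` carries four different groups: a methyl group, a phenyl ring with fluorine on both meta positions, the hydrogen H2 and the carbon chain that begins at C4. It is a stereocentre. Next to C2 stands C4, which bears one hydrogen and is double-bonded to C3. C3 bears one hydrogen and is joined by a single bond to C5. C5 bears one hydrogen and is double-bonded to C7, a terminal methylene carbon. The chain is a conjugated diene, and across the double bond C4-C3 the atoms C2 and C5 stand cis as drawn. The step drawn here, read from left to right, is a [1,5]-sigmatropic hydrogen shift.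

C2, C4, C3, C5 and C7 are five carbons in a row, with C2 at one end and C7 at the other. The new bond H2-C7 forms at the methylene end, and H2-C2 breaks at the other end. C2-C4 rises to a double bond, and C3-C5 rises to a double bond. C4-C3 drops to a single bond, and C5-C7 drops to a single bond. The bonds of the aryl ring, its fluorine atoms and the methyl group on C2 stand outside these changes, and neither molecule bears a formal charge.

The product `[CH3:7]/[CH:5]=[CH:3]\[CH:4]=[C:2](\C)c1cc(F)cc(F)c1` has a new methyl group at C7. C2 now bears no hydrogen: it carries its methyl group, its aryl ring and the double bond to C4, and it is no longer a stereocentre. Across the new double bond C2-C4 the aryl ring stands cis to C3, and across the new double bond C3-C5 the atoms C4 and C7 stand cis.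

In this class one molecule passes through the saddle point; level, geometries and harmonic frequencies: B3LYP-D3(BJ)/def2-SVP, gas phase; both barriers count from the reactant at its lowest located minimum. Zero-point energy is what a molecule's vibrations keep at absolute zero; a barrier takes in its change from starting point to saddle point. In electronic energy 33.4 kcal/mol, with zero-point energy 29.9 kcal/mol: this reaction's correction comes to -3.5 kcal/mol. Over 610 counted reactions of the class: a median of -3.0 kcal/mol, -3.5 kcal/mol to -2.4 kcal/mol for four in five. Among these reactions a correction of -3.0 kcal/mol brought the electronic barrier to the one with zero-point energy, within a margin of 0.6 kcal/mol, in at least four cases in five. Here: 33.4 kcal/mol less 3.0 kcal/mol leaves 30.4 kcal/mol, against 29.9 kcal/mol computed: 0.5 kcal/mol apart, inside the margin.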